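Faced with the two structures, the forecaster thought of silicon before anything else. The step in question runs `CC(=O)O[C:2]1=[CH:3][CH:4]=[CH:5][C@H:9]1[SiH3:8]>>CC(=O)O[C:2]1=[CH:9][C@H:5]([SiH3:8])[CH:4]=[CH:3]1`. The step drawn here, read from left to right, is a [1,5]-sigmatropic shift of a silyl group around a cyclopentadiene ring. The drawn ring has five members. In the reactant the ester group stands on C2 and the silyl group on the saturated carbon C9, and the double bonds lie between C2 and C3 and between C4 and C5. In the product the ester group is still on C2, the silyl group stands on C5, and the double bonds lie between C2 and C9 and between C3 and C4. C9 is joined directly to C5, so the silyl group moves to a neighbouring ring atom. Read across the arrow, Si8-C5 forms and Si8-C9 breaks. C9-C2 rises to a double bond and C4-C3 rises to a double bond, while C5-C4 drops to a single bond and C3-C2 drops to a single bond.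

The forecaster reasoned that silicon is large and electropositive, with diffuse valence orbitals that can bridge two carbons at once. It reasoned that this is the situation in which a shift of this kind should be easy. It pictured a saddle point with silicon over the ring edge between C5 and C9, partially bonded to both. Both partial bonds should be stretched beyond a normal silicon-carbon single bond and should remain within bonding distance. The forecaster judged that the ester group stands on neither terminus of the migration, and that its influence on the barrier should be slight. Reactant and product were expected to lie close in energy, and that closeness should make the transition state central. The forecaster expected Si8-C9 to come out marginally shorter than Si8-C5 because silicon leaves the carbon next to the donor-substituted position. From this picture the forecaster inferred a figure for the barrier and a length for each partial bond.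

The first question after the structures is how high the saddle point stands. Unless something else is named, an energy here is an electronic energy at ωB97M-V/def2-TZVP on geometries from B3LYP-D3(BJ)/def2-SVP in the gas phase, and a barrier is counted from the minimum at the reactant end of the path. For the shift of silicon from C9 to C5 the calculation gives a 12.7 kcal/mol barrier in electronic energy above the minimum at the reactant end of the path at ωB97M-V/def2-TZVP//B3LYP-D3(BJ)/def2-SVP in the gas phase. The blind forecast of 15.0 kcal/mol for the barrier in electronic energy above the minimum at the reactant end of the path at ωB97M-V/def2-TZVP//B3LYP-D3(BJ)/def2-SVP in the gas phase was 2.3 kcal/mol too high. Across the whole step the calculation has a -1.3 kcal/mol reaction energy in electronic energy between the minima at the two ends of the path at ωB97M-V/def2-TZVP//B3LYP-D3(BJ)/def2-SVP in the gas phase.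

Geometry is the next question: how far does silicon stand from each carbon at the top of the path? The ends of the path frame that question, with Si8-C9 at 1.93 Å at the reactant end of the path on one side and Si8-C5 at 1.92 Å at the product end of the path on the other. The optimised saddle point has Si8-C9 at 2.16 Å at the transition state, and the forecast of 2.20 Å for Si8-C9 was 0.04 Å too long, which counts as a hit. The other bond to silicon appears as Si8-C5 at 2.16 Å. The forecast of 2.27 Å for Si8-C5 was 0.11 Å too long, which counts as a hit. This structure has a single imaginary frequency of 372i cm-1. Of the stretching of the two forming and breaking bonds in the imaginary mode, Si8-C5 makes up 51%.

Charge on the three atoms of the shift is the next matter, and the bonds come with it. By bond order is meant the Wiberg bond order in the IAO basis, by charge the IAO charge, at B3LYP-D3(BJ)/def2-SVP. C9 carries -0.37 e on C9 at the reactant end of the path and -0.27 e on C9 at the transition state. C5 carries -0.16 e on C5 at the reactant end of the path and -0.24 e on C5 at the transition state. Si8 itself carries 0.65 e on Si8 at the reactant end of the path and 0.70 e on Si8 at the transition state.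

How far have the bonds come at the saddle point? The two bonds to silicon show an Si8-C5 bond order of 0.42 and an Si8-C9 bond order of 0.42. On the two sides of C2 the ring has a C9-C2 bond order of 1.31 and a C3-C2 bond order of 1.41. The remaining ring bonds show a C4-C3 bond order of 1.44 and a C5-C4 bond order of 1.35. Si8-C5 has made 49% of its change in bond order, and Si8-C9 has made 51% of its change in bond order. On average the two forming and breaking bonds stand at 50% of their change in bond order. Si8-C9 and Si8-C5 are about equally far along at the transition state, and along the path the bonds change in one stage. On the position of the saddle point along that path, the blind forecast that the transition state would be central holds: the saddle point is central.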